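`C[O:6][C@H:1](C)[C@@H:7](C)[NH:3]N`

What happens when the methoxy group and the hydrazine unit of this molecule change places on their two neighbouring carbons, and how should the barrier of that step be read?

The ring of atoms in which the bonds change holds four reacting atoms at the saddle point, C1, N3, C7 and O6, in this reaction: `C[O:6][C@H:1](C)[C@@H:7](C)[NH:3]N>>C[O:6][C@@H:7](C)[C@H:1](C)[NH:3]N`. Sorted by what happens to the bonds, this step stands with steps that start from one molecule, from two public data sets, recomputed at one level, in which likewise a carbon-nitrogen bond forms, a carbon-oxygen bond forms, a carbon-nitrogen bond breaks and a carbon-oxygen bond breaks. Membership goes by the changing bonds and by which of them share an atom, not by what else the molecule bears; the largest member has 9 non-hydrogen atoms.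

The reactant is a neutral open chain of four carbons with no ring, and C1 and C7 are its two middle carbons, joined to each other by a single bond. C1 bears a hydrogen, a methyl group and the oxygen O6, whose other partner is the methyl carbon of the methoxy group. C7 bears a hydrogen, a methyl group and the nitrogen N3. N3 carries one hydrogen and a terminal amino nitrogen. Both C1 and C7 are stereocentres as drawn. Read along the chain, O6 stands one atom away from C7 and N3 stands one atom away from C1. Of the four bonds that change, C1-O6 and C7-N3 break. The new bonds in the product are C1-N3 and C7-O6: C1 now bears the nitrogen N3, and C7 bears the methoxy oxygen O6.

Measured from the minimum at the reactant end of the path, the two barriers share one level, B3LYP-D3(BJ)/def2-SVP, which also gave geometries and harmonic frequencies; the gas counts as ideal, 1 atm, 298.15 K; in this class one molecule passes through the saddle point. Three terms lead from the electronic barrier to the free energy of activation: zero-point energy, thermal enthalpy, and minus the temperature times the entropy, each as a change. This step has an electronic barrier of 80.5 kcal/mol; in free energy it stands at 75.8 kcal/mol: a correction of -4.7 kcal/mol. -0.8 kcal/mol is the entropy term by itself: translation and nearly all rotation of the single molecule carry through to the saddle point unchanged. Counted over 104 of the class's steps, the correction has a median of -4.1 kcal/mol; the middle four fifths reach from -5.5 kcal/mol to -2.4 kcal/mol; the step told here lies inside that range. An estimate for a further step of the class: its electronic barrier with 4.1 kcal/mol taken off, give or take 1.7 kcal/mol; at least four counted steps in five bear that out. Tried on this step: 80.5 kcal/mol with 4.1 kcal/mol taken off comes to 76.4 kcal/mol; the calculation gives 75.8 kcal/mol: 0.6 kcal/mol off, inside the margin.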